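`F/[CH:5]=[CH:4]/[CH:8]=[CH2:7].c1coc([CH:6]=[O:9])n1`

The one position that varies in this series is the group on C6, the aldehyde carbon, and five groups are tried there: oxazol-2-yl, acetoxymethyl, dimethoxymethyl, 3-cyanophenyl and 1,3-dioxolan-2-yl. The oxazol-2-yl member serves as the drawn example: `F/[CH:5]=[CH:4]/[CH:8]=[CH2:7].c1coc([CH:6]=[O:9])n1>>F[C@@H:5]1[CH:4]=[CH:8][CH2:7][C@@H:6](c2ncco2)[O:9]1`. Every member joins the diene `[CH2:7]=[CH:8]/[CH:4]=[CH:5]/F` to an aldehyde. C7-C6 forms, C5-O9 forms, and the reacting atoms make a ring of six atoms at the transition state. C7-C8 drops to a single bond, C4-C5 drops to a single bond, C6-O9 drops to a single bond, and C8-C4 rises to a double bond. The product is a six-membered ring that holds O9, with the fluorine on C5 and the varied group on C6.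

The varied group thus sits directly on a reacting atom, and the diene stays the same throughout. As drawn, the aldehydes fall into two groups. In `[O:9]=[CH:6]c1ncco1` and `N#Cc1cccc([CH:6]=[O:9])c1` the atom bonded to C6 is a ring carbon that carries a double bond. In `CC(=O)OCC=O`, `COC(C=O)OC` and `O=CC1OCCO1` it is a saturated carbon bearing oxygen: one oxygen in the acetoxymethyl group, two in the dimethoxymethyl and 1,3-dioxolan-2-yl groups.

Two questions stand open. How high is the barrier in each member, and which other quantity changes along with it? Here the level is ωB97M-V/def2-TZVP//B3LYP-D3(BJ)/def2-SVP in the gas phase, energies are told in electronic energy and a barrier is measured from the separated molecules, save where something else is named. Each member's transition state is the exo one; the endo paths are not compared here. The five members line up in rising order of the barrier in electronic energy above the separated molecules at ωB97M-V/def2-TZVP//B3LYP-D3(BJ)/def2-SVP in the gas phase: the 1,3-dioxolan-2-yl member, 16.1 kcal/mol; the dimethoxymethyl member, 17.8 kcal/mol; the oxazol-2-yl member, 20.5 kcal/mol, and the acetoxymethyl member, 21.0 kcal/mol, about the same; the 3-cyanophenyl member, 22.6 kcal/mol. The series spans a range of 6.5 kcal/mol between the lowest and the highest value of the barrier in electronic energy above the separated molecules at ωB97M-V/def2-TZVP//B3LYP-D3(BJ)/def2-SVP in the gas phase in the series.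

Now the reaction energy. The calculation places the members in rising order of the reaction energy in electronic energy between the separate, relaxed molecules of the two sides at ωB97M-V/def2-TZVP//B3LYP-D3(BJ)/def2-SVP in the gas phase: the 1,3-dioxolan-2-yl member, -41.2 kcal/mol, and the dimethoxymethyl member, -40.4 kcal/mol, about the same; the acetoxymethyl member, -37.4 kcal/mol, and the oxazol-2-yl member, -37.1 kcal/mol, about the same; the 3-cyanophenyl member, -34.2 kcal/mol. Does the reaction energy go along with the barrier here?

Among the five members, in every pair that differs in both, the lower barrier in electronic energy above the separated molecules at ωB97M-V/def2-TZVP//B3LYP-D3(BJ)/def2-SVP in the gas phase goes with the lower reaction energy between the separate, relaxed molecules of the two sides; in one further pair the barrier differs though the reaction energy does not.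

How far have the forming bonds come at the transition state? Bond orders are Wiberg bond orders in the IAO basis, at B3LYP-D3(BJ)/def2-SVP. Along the path, the transition state is early in all five members. Among the three members with a saturated carbon on C6, the two forming bonds have made 36% of their change in bond order on average at the transition state of the 1,3-dioxolan-2-yl member, the two forming bonds have made 37% of their change in bond order on average at the transition state of the dimethoxymethyl member, and the two forming bonds have made 38% of their change in bond order on average at the transition state of the acetoxymethyl member. For the two members with an aromatic ring carbon on C6, the two forming bonds have made 38% of their change in bond order on average at the transition state of the oxazol-2-yl member, and the two forming bonds have made 39% of their change in bond order on average at the transition state of the 3-cyanophenyl member. The two bonds can also be set against each other inside one member: C7-C6 is further along than C5-O9 at the transition state of the acetoxymethyl member, and at the transition state of the dimethoxymethyl member, C5-O9 is less advanced than C7-C6. How evenly do the two bonds change in each member? The members run in rising order of the synchronicity at the transition state: the acetoxymethyl member, 0.76, and the dimethoxymethyl member, 0.78, and the 1,3-dioxolan-2-yl member, 0.80, about the same; the 3-cyanophenyl member, 0.89, and the oxazol-2-yl member, 0.92, about the same.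

The distances at the saddle point remain. The optimised structures of the saturated group have C7-C6 measuring 2.08 Å at the transition state of the 1,3-dioxolan-2-yl member, C7-C6 measuring 2.06 Å at the transition state of the dimethoxymethyl member and C7-C6 measuring 2.04 Å at the transition state of the acetoxymethyl member. The two members bearing an aromatic ring have C7-C6 measuring 2.14 Å at the transition state of the oxazol-2-yl member and C7-C6 measuring 2.11 Å at the transition state of the 3-cyanophenyl member. Does the C7-C6 distance go along with the barrier?

Among the five members, in four of the five pairs that differ in both, the lower barrier in electronic energy above the separated molecules at ωB97M-V/def2-TZVP//B3LYP-D3(BJ)/def2-SVP in the gas phase goes with the shorter C7-C6 distance at the transition state, in the other one with the longer; in four further pairs the barrier differs though that distance does not.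

Turning to C5-O9, the members stand in rising order of the length of C5-O9 at the transition state: the oxazol-2-yl member, 1.96 Å, and the 3-cyanophenyl member, 1.97 Å, about the same; the 1,3-dioxolan-2-yl member, 2.06 Å, and the acetoxymethyl member, 2.06 Å, and the dimethoxymethyl member, 2.07 Å, about the same. And the C5-O9 distance at the transition state, does it go along with the barrier?

Among the five members, in every pair that differs in both, the lower barrier in electronic energy above the separated molecules at ωB97M-V/def2-TZVP//B3LYP-D3(BJ)/def2-SVP in the gas phase goes with the longer C5-O9 distance at the transition state; in four further pairs the barrier differs though that distance does not.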